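The drawn reaction, `[H]/[N:1]=[CH:6]\NC.O=[CH:2][CH2:7][NH2:9]>>[NH:9]=[CH2:7].CN[CH:6]([NH2:1])[CH:2]=O`, places a methylamino group and a hydrogen on C6, the carbon of a carbon-nitrogen double bond whose other end, N1, bears one hydrogen; next to the reacting aldehyde carbon C2 stands a methylene carbon, C7, which carries an amino group. A carbon-carbon bond forms, a hydrogen-nitrogen bond forms, a carbon-carbon bond breaks, a hydrogen-nitrogen bond breaks, a carbon-nitrogen single bond becomes a double bond and a carbon-nitrogen double bond becomes a single bond: this step and the other members of its class, steps that start from two molecules, taken from a public data set and computed anew, share this pattern of bonds. The sorting looks at the changing bonds and at which of them share an atom, at nothing beyond in the molecules; the members hold up to 10 non-hydrogen atoms.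

The molecule `[H]/[N:1]=[CH:6]\NC` is an amidine, with C6 as its central carbon. The molecule `[NH2:9][CH2:7][CH:2]=O` is aminoacetaldehyde: C2 holds a double bond to oxygen and one hydrogen, and C7 links C2 to the amino nitrogen N9, which bears H9 and a further hydrogen. Between the two molecules, the new bond C2-C6 forms, and C7-C2 breaks. The hydrogen H9 changes nitrogen atoms: N9-H9 breaks and H9-N1 forms. C7-N9 rises to a double bond, and C6-N1 drops to a single bond. At the saddle point, the reacting atoms form a ring of six atoms, in the sequence C2, C6, N1, H9, N9, C7. Two molecules leave the step. One is methanimine, `[CH2:7]=[NH:9]`, with C7 as its methylene end. The other, `CN[CH:6]([NH2:1])[CH:2]=O`, has C6 as a saturated carbon bearing the formyl group, the methylamino group, a hydrogen and an amino group, whose nitrogen N1 now holds the former H9.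

The two barriers told here count from the separated molecules; in this class two molecules meet at the saddle point; all at B3LYP-D3(BJ)/def2-SVP, geometries and harmonic frequencies too, as ideal gases at 298.15 K and 1 atm each. To the electronic barrier are added the changes in zero-point energy and thermal enthalpy and the entropy term, which is minus the temperature times the change in entropy. This step's barrier: 59.6 kcal/mol in electronic energy, 71.6 kcal/mol in free energy; the correction is +12.0 kcal/mol. Taken alone the entropy term amounts to +14.5 kcal/mol; joining two freely moving molecules into one unit at the saddle point trades translation and rotation for vibration. Among 91 steps of this class the correction runs from +8.4 kcal/mol to +11.7 kcal/mol in four cases of five, with +10.5 kcal/mol as its median; the step told here lies over that range. The rule to carry over: electronic barrier plus 10.5 kcal/mol gives the barrier in free energy, within 2.1 kcal/mol for at least four in five counted steps. 59.6 kcal/mol plus 10.5 kcal/mol makes 70.1 kcal/mol; computed: 71.6 kcal/mol; the gap, 1.5 kcal/mol, lies inside the margin; the margin is the longer of that range's two sides from the median, so a step beyond the end nearer the median can still lie inside it. On the same geometries the more reliable ωB97M-V/def2-TZVP gives this step an electronic barrier of 71.2 kcal/mol.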